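`C[c:5]1nc[cH:1][n:6][n:2]1.c1cc(C[C:4]#[CH:8])co1`

The bonds to be made are C5-C4 and C1-C8, and the bonds to be broken are C5-N2 and N6-C1, in the step `C[c:5]1nc[cH:1][n:6][n:2]1.c1cc(C[C:4]#[CH:8])co1>>C[c:5]1nc[cH:1][cH:8][c:4]1Cc1ccoc1.[N:6]#[N:2]`. The step drawn here, read from left to right, is a Diels-Alder reaction of a triazine or pyridazine with an alkyne in which dinitrogen leaves in the same kinetic step. From the saddle point the path followed at this level leads down to the aromatic ring and dinitrogen and passes the bicyclic adduct's geometry without stopping at a minimum.

Which molecule holds N2 and N6? It is `C[c:5]1nc[cH:1][n:6][n:2]1`, a triazine: a six-membered ring with three nitrogen atoms, in which N2 and N6 are neighbours. N2 is bonded to C5, and N6 is bonded to C1. C5 bears a methyl group, and its other ring neighbour is the unlabelled nitrogen. C1 bears one hydrogen, and its other ring neighbour is an unlabelled carbon, which links it to that nitrogen.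

What does the second molecule bring to those two carbons? It is `c1cc(C[C:4]#[CH:8])co1`, a terminal alkyne with a triple bond between C4 and C8. C8 bears one hydrogen. C4 bears a methylene group, which joins it to a beta carbon of a furan ring.

What leaves the ring? N2 and N6 depart as dinitrogen, `N#N`, now joined by a triple bond and bonded to no carbon.

What is new in the other product? It is a pyridine ring, `C[c:5]1nc[cH:1][cH:8][c:4]1Cc1ccoc1`, whose one nitrogen is the unlabelled atom of the triazine. C5 and C4 are now ring neighbours, with the methyl group and the furan-bearing methylene group side by side. C1 and C8 are ring neighbours as well, with one hydrogen each, and the C4-C8 triple bond has become an aromatic bond of the ring.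

Electronic energies in the gas phase, barriers from the separated molecules; both levels on geometries from B3LYP-D3(BJ)/def2-SVP. At B3LYP-D3(BJ)/def2-SVP this step's barrier is 20.3 kcal/mol, at ωB97M-V/def2-TZVP 24.4 kcal/mol: a move by +4.1 kcal/mol. Its class, 296 steps computed alike, has a median of +4.1 kcal/mol for that change, with eight of ten from +3.0 kcal/mol to +6.4 kcal/mol: this step lies inside that span. What carries over to a next step computed alike is the barrier at B3LYP-D3(BJ)/def2-SVP plus the class's median, with an allowance of 2.3 kcal/mol, as an estimate of the barrier at ωB97M-V/def2-TZVP: in the class itself that held for eight of ten or more of the steps. Left as they are, this step's two barriers are 4.1 kcal/mol apart; once the median is added the distance is 0.0 kcal/mol (the sum: 24.4 kcal/mol): within the allowance. This step is itself among the 296 steps counted.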